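Look at the groups on the reacting atoms in the reaction as you see it drawn: `COC(=O)[C:1]#[N+:2][N-:3]C.c1csc([CH:8]=[O:5])c1>>COC(=O)[C:1]1=[N:2][N:3](C)[C@H:8](c2cccs2)[O:5]1`. As drawn, from left to right, this step is a 1,3-dipolar cycloaddition of a nitrile imine to a carbonyl group.

What do you find on the left-hand molecule? It is a chain of three reacting atoms, C1, N2 and N3. C1 carries a methyl ester group, joined through the ester's carbonyl carbon, and a triple bond links C1 to N2. N2 has no substituent and bears the formal positive charge. N3 bears the formal negative charge and carries a methyl group.

And the partner? It is a thiophene ring with an aldehyde group on the ring carbon next to sulfur. The aldehyde carbon, C8, carries one hydrogen and a double bond to O5.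

Which atoms join? You pair the two ends of the chain with the two atoms of the carbonyl group: C1-O5 forms at one end, and N3-C8 forms at the other. Two bonds form, and none is drawn as breaking. O5-C8 drops to a single bond. C1-N2, triple on the left, is drawn double on the right.

What do you get? The product is a five-membered ring running from C1 through N2, N3 and C8 to O5 and back to C1, and you find no formal charge on N2 or N3 there. C8 now carries four different substituents and is drawn with one definite configuration.

No structure was relaxed in a solvent model: each such model acts on the gas-phase geometries as they are; every barrier is taken from the separated molecules; the level is B3LYP-D3(BJ)/def2-SVP throughout, and the kind of energy is electronic. For this step the calculation gives a barrier of 3.6 kcal/mol in the gas phase and of 6.3 kcal/mol in a conductor-like polarizable continuum model of acetonitrile, and the shift is +2.7 kcal/mol. Among the steps counted for the class, 54 in all, the median of the shifts is +2.9 kcal/mol, and +1.8 kcal/mol to +4.0 kcal/mol is the span of eight in ten; this step is one of the counted; it lies within that span. If a further step of this class is in question, the barrier in the conductor-like model of acetonitrile is estimated as the one in the gas phase plus 2.9 kcal/mol; that estimate has a margin of 1.1 kcal/mol (so far does the span reach from its median); that margin is on the change of medium alone. With this step's own numbers the rule reads 3.6 kcal/mol plus 2.9 kcal/mol, or 6.5 kcal/mol, beside 6.3 kcal/mol computed in the conductor-like model of acetonitrile, and that leaves 0.2 kcal/mol, inside the margin; had nothing been added, 2.7 kcal/mol would lie between the two.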